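Question: which bonds change in the step below, and what barrier does the calculation give for it? Answer: the step as drawn is `C[C@@H:7]1[CH:6]=[C:9](c2ccoc2)[CH2:1][C:2](=O)[O:8]1>>C/[CH:7]=[CH:6]/[C:9](c1ccoc1)=[CH2:1].O=[C:2]=[O:8]`, and on its left side a methyl group sits on C7 and a furan ring on C9, attached through a carbon that is not bonded to the furan oxygen. The step drawn here, read from left to right, is a retro-hetero-Diels-Alder loss of carbon dioxide from a 3,6-dihydro-2-pyranone to a diene. The reactant is a six-membered ring of C1, C2, O8, C7, C6 and C9, with a carbonyl oxygen on C2, two hydrogens on C1 and one hydrogen on C6. C7 is a stereocentre and carries one hydrogen beside its methyl group. Two bonds break: C1-C2 and C7-O8. C2 leaves with O8 and its carbonyl oxygen as carbon dioxide, in which O8-C2 rises to a double bond. The four carbons C7, C6, C9 and C1 make up the chain of the diene. Within that chain C1-C9 rises to a double bond, C6-C7 rises to a double bond, drawn trans, and C9-C6 drops to a single bond. C1 becomes the methylene end of the diene. The zero of every barrier is the reactant at its lowest located minimum; one level serves throughout, B3LYP-D3(BJ)/def2-SVP, and the energies are electronic; the geometries are those optimised in the gas phase, and a solvent model enters by single-point energies on them. For this step a barrier of 32.7 kcal/mol in the gas phase stands beside one of 28.8 kcal/mol in a conductor-like polarizable continuum model of acetonitrile; that makes a shift of -3.9 kcal/mol. Across the 493 steps counted in this class, eight of ten shifts lie from -4.2 kcal/mol to -0.8 kcal/mol, around a median of -2.4 kcal/mol; this step, itself counted, lies within that span. Where a further step of this class comes in, take 2.4 kcal/mol off its barrier in the gas phase to estimate the one in the conductor-like model of acetonitrile, the margin being 1.8 kcal/mol (so far does the span reach from its median); the margin speaks of the shift alone and leaves open whether the continuum model is right; at 1.8 kcal/mol the margin is over half of the median's 2.4 kcal/mol: the rule says which way the barrier shifts rather than how far. Carried out on this step, the rule gives 32.7 kcal/mol less 2.4 kcal/mol, that is 30.3 kcal/mol, while the conductor-like model of acetonitrile gives 28.8 kcal/mol, and that leaves 1.5 kcal/mol, inside the margin; without the 2.4 kcal/mol of the rule the gap is 3.9 kcal/mol.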